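The bonds that have to be made and broken are named by the atom labels of the reaction `O=[C:8](O)[CH3:3].O[OH:7]>>[CH4:3].O=[C:8](O)[O:7]O`. The steps of one class all share one pattern of changing bonds between the same elements; in this step a carbon-hydrogen bond forms, a carbon-oxygen bond forms, a carbon-carbon bond breaks and a hydrogen-oxygen bond breaks; the members are steps that start from two molecules, taken from a public data set and computed anew. For the class it counts which bonds change and which of them share an atom, nothing else in the molecules; no member has more than 10 non-hydrogen atoms.

C3-H7 and C8-O7 are the two new bonds, while O7-H7 and C3-C8 are the two bonds that are lost. One reactant is acetic acid, `[CH3:3][C:8](=O)O`. Its methyl carbon C3 carries three hydrogens and is bonded to the carboxyl carbon C8, which also bears a doubly bonded oxygen and a hydroxyl group. The other reactant is hydrogen peroxide, `O[OH:7]`, in which two oxygens are joined by a single bond and each carries one hydrogen. O7 is one of these oxygens, and H7 is the hydrogen on it. No atom in the reactants or products carries a formal charge as drawn. At the saddle point, C3, C8, O7 and H7 form a ring of four atoms. With the new C3-H7 bond, C3 bears four hydrogens in methane, `C`. With the new C8-O7 bond, C8 bears a hydroperoxy group through O7 in place of the methyl group, giving `O=C(O)OO`.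

Counted from the separated molecules: electronic energies, gas phase, geometries from B3LYP-D3(BJ)/def2-SVP throughout. This step's barrier reads 71.2 kcal/mol at B3LYP/def2-SVP and 68.1 kcal/mol at B3LYP-D3(BJ)/def2-SVP, a move by -3.1 kcal/mol. The class's own record, 69 steps computed alike: a median move of -4.2 kcal/mol, eight of ten from -5.2 kcal/mol to -3.4 kcal/mol: this step lies over the upper end of that span. For a next step of this class computed alike, add the class's median to its barrier at B3LYP/def2-SVP and allow 1.0 kcal/mol either way for the barrier at B3LYP-D3(BJ)/def2-SVP: it held in eight of ten or more of these steps. If nothing is added, this step's barrier at B3LYP/def2-SVP is 3.1 kcal/mol off the one at B3LYP-D3(BJ)/def2-SVP; with the median added the sum reads 67.0 kcal/mol and misses by 1.1 kcal/mol: outside the allowance. This step is one of the 69 steps counted.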